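Question: which bonds are made and which are lost when the two molecules of `Br[c:7]1o[cH:2][cH:6][cH:5]1.C[N:1]=[O:3]>>C[N:1]1[C@H:2]2O[C@:7](Br)([CH:5]=[CH:6]2)[O:3]1` combine, and what does each molecule on the two sides contain?

The step drawn here, read from left to right, is a hetero-Diels-Alder reaction of a diene with a heterodienophile.

The bonds to make are C2-N1 and C7-O3, and no bond breaks outright. On the left stand the bromofuran `Br[c:7]1[cH:5][cH:6][cH:2]o1`, a five-membered ring with bromine on C7 and hydrogen on C2, and nitrosomethane `C[N:1]=[O:3]`, with the methyl group on N1 and a double bond from N1 to O3. As drawn, N1-O3 drops to a single bond. In the furan ring, C2-C6 and C5-C7 drop to single bonds, and C6-C5 rises to a double bond. On the right stands one bridged bicyclic molecule, `C[N:1]1[O:3][C@@:7]2(Br)[CH:5]=[CH:6][C@@H:2]1O2`. Its six-membered ring runs through C2, N1, O3, C7, C5 and C6, and the oxygen of the furan spans that ring. The new bond from N1 puts nitrogen on the hydrogen-bearing carbon C2, and the new bond from O3 puts oxygen on the bromine-bearing carbon C7.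

The geometries, the harmonic frequencies and the energies all come from one level, B3LYP-D3(BJ)/def2-SVP in the gas phase; for both reaction energies the reactant side's energy is taken off the product side's: a difference between the separate, relaxed molecules of the two sides; in this class two molecules become one; free energies are for ideal gases at 298.15 K, each species at 1 atm. For this step the calculation gives a reaction energy of -4.2 kcal/mol in electronic energy and of 13.0 kcal/mol in free energy: its correction is +17.2 kcal/mol. Two molecules end as one, so free motion has turned into vibration: the entropy term alone comes to +15.0 kcal/mol; beside the entropy term stands +2.2 kcal/mol of zero-point energy and thermal enthalpy. Over all 22,021 computed steps in which two molecules become one, whatever their class, none larger than 28 non-hydrogen atoms, the correction has a median of +18.1 kcal/mol, and four in five lie between +16.1 kcal/mol and +19.7 kcal/mol; a step of an unknown class can go by this: add 18.1 kcal/mol to its electronic reaction energy, give or take 2.0 kcal/mol. The margin is too narrow for some kinds of joining, though, whose correction is only about 15 kcal/mol. In this one class 648 steps are counted: median correction +18.7 kcal/mol, four fifths of them between +17.1 kcal/mol and +19.4 kcal/mol; this step lies inside that range. The reaction energy in free energy of a further step of this class is estimated by its electronic reaction energy plus 18.7 kcal/mol, the margin being 1.6 kcal/mol (how far that range reaches from its median); the margins told here describe the correction's spread, not the reaction energy's accuracy. The coarser rule, worked on this step, gives 13.9 kcal/mol where the calculation has 13.0 kcal/mol: 0.9 kcal/mol apart, inside the coarser rule's margin of 2.0 kcal/mol. By the class's rule the estimate is -4.2 kcal/mol plus 18.7 kcal/mol, or 14.5 kcal/mol: a gap of 1.5 kcal/mol to the computed 13.0 kcal/mol, inside that rule's margin of 1.6 kcal/mol; of the two the rule by the count of molecules lands nearer.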